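The exam question asks what happens along the step `C/[N+:8]([O-:9])=[CH:4]/C#N.C/[CH:5]=[N:6]/C>>C[N:8]1[O:9][C@H:5](C)[N:6](C)[C@@H:4]1C#N`, how high its barrier stands and where its transition state lies.

The ring of atoms in which the bonds change has five members: C4, N8 and O9 of the one molecule, C5 and N6 of the other. The molecule on the left of the arrow has a methyl group on N8, a formal positive charge on N8 and a double bond from N8 to C4. O9 is bonded to N8 and carries a formal negative charge, and C4 carries the cyano group and one hydrogen. In the other molecule, C5 carries a methyl group and one hydrogen and has a double bond to N6, which carries a methyl group of its own.

As drawn, from left to right, this step is a 1,3-dipolar cycloaddition of a nitrone to an imine.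

C4-N6 and O9-C5 are the two new bonds. C4-N8 drops to a single bond, and N6-C5 drops to a single bond. In the drawn product, N8 is bonded to its methyl group, to C4 and to O9, and the formal charges on N8 and O9 are gone. C4 and C5 are both stereocentres as drawn. The transition state in this calculation is exo, with the methyl group on C5 pointing away from N8.

What follows is electronic energy at B3LYP-D3(BJ)/def2-SVP in the gas phase wherever nothing else is named, with each barrier counted from the complex of the two partners. The bond orders are of Wiberg's kind, in the IAO basis.

Two pairs of atoms are the ones to watch along the path: C4 with N6, and O9 with C5. 4% into the stretch of the path in which the bonds change, the electronic energy at B3LYP-D3(BJ)/def2-SVP in the gas phase stands at 6.9 kcal/mol above the complex of the two partners; C4-N6 is 2.51 Å long (bond order 0.06), O9-C5 is 2.45 Å long (0.07).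

Where does the transition state lie? The transition state comes at 50% of the stretch of the path in which the bonds change.

How high is the barrier? The step has to pass a barrier in electronic energy above the complex of the two partners at B3LYP-D3(BJ)/def2-SVP in the gas phase that comes to 19.1 kcal/mol. Beside it stands a barrier in electronic energy above the complex of the two partners at ωB97M-V/def2-TZVP//B3LYP-D3(BJ)/def2-SVP in the gas phase that comes to 20.1 kcal/mol.

How far have the bond changes come at that saddle point? Judged by how far the bond changes have come at the transition state, 42% on average (under 40% early, over 60% late), the transition state is central; the per cent of the stretch says where it lies on the way, which is another measure. The path has a single stage.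

Beyond the transition state, look again at C4-N6 and O9-C5. 73% into the stretch of the path in which the bonds change, the electronic energy at B3LYP-D3(BJ)/def2-SVP in the gas phase stands at 9.9 kcal/mol above the complex of the two partners; C4-N6 is 1.63 Å long (bond order 0.81), O9-C5 is 1.87 Å long (0.61).

The point at 73% of that stretch is not the path's end: its energy stands 20.0 kcal/mol above the minimum at the product end of the path. The calculation gives a reaction energy of -10.1 kcal/mol in electronic energy between the minima at the two ends of the path at B3LYP-D3(BJ)/def2-SVP in the gas phase.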